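`CS[C:2](=[S:3])[O:7][c:9]1cccc(C2OCCO2)c1`

The two bonds we keep our eyes on are C9-S3 and C9-O7, and here is the step that makes one and breaks the other: `CS[C:2](=[S:3])[O:7][c:9]1cccc(C2OCCO2)c1>>CS[C:2]([S:3][c:9]1cccc(C2OCCO2)c1)=[O:7]`. C9-S3 forms and C9-O7 breaks, so the ring carbon C9 moves from O7 to S3. The drawing changes around C2 as well: O7-C2 rises to a double bond and C2-S3 drops to a single bond. The methylthio group stays on C2 on both sides of the arrow. The five-membered ring with its two oxygens also stays where it is drawn, on the benzene ring.

As drawn, from left to right, this step is a 1,3 shift of an aryl group from oxygen to sulfur in O-aryl thiono compounds.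

Let us put the open questions up. How high is the saddle point of this step? What becomes of that height as we go from one kind of energy to the next? What becomes of it when the structures stay and the level of theory is another? And where does the step end?

Before we write any energy, we note the convention in the corner of the board: unless something else is named, barriers are counted from the reactant at its lowest located minimum and given in electronic energy, in the gas phase, at ωB97M-V/def2-TZVP//B3LYP-D3(BJ)/def2-SVP. Our starting entry is a barrier of 42.4 kcal/mol at ωB97M-V/def2-TZVP//B3LYP-D3(BJ)/def2-SVP in the gas phase, in electronic energy, above the reactant at its lowest located minimum.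

Now we go kind by kind, and zero-point energy is the next column on the board. With that term in place, the saddle point carries a barrier of 40.6 kcal/mol at ωB97M-V/def2-TZVP//B3LYP-D3(BJ)/def2-SVP in the gas phase, in electronic energy with zero-point energy, above the reactant at its lowest located minimum. Enthalpy is our next column, and there we write a barrier of 40.6 kcal/mol at ωB97M-V/def2-TZVP//B3LYP-D3(BJ)/def2-SVP in the gas phase, in enthalpy, above the reactant at its lowest located minimum. Then we take the free energy, with every vibration harmonic for now. That column holds a barrier of 41.1 kcal/mol at ωB97M-V/def2-TZVP//B3LYP-D3(BJ)/def2-SVP in the gas phase, in free energy (harmonic, 1 atm), above the reactant at its lowest located minimum.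

The treatment of low modes after Grimme places the entropy of each vibration between that of a harmonic oscillator and that of a free rotor, nearer the rotor the softer the vibration, while zero-point energy and enthalpy stay harmonic. With that treatment, our column holds a barrier of 40.7 kcal/mol at ωB97M-V/def2-TZVP//B3LYP-D3(BJ)/def2-SVP in the gas phase, in free energy (low modes after Grimme, 1 atm), above the reactant at its lowest located minimum. For the level of the geometries itself, the barrier, counted from the reactant at its lowest located minimum, falls by 1.7 kcal/mol when free energy (low modes after Grimme, 1 atm) takes the place of electronic energy at B3LYP-D3(BJ)/def2-SVP in the gas phase.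

Now the standard state. We return to harmonic vibrations and write a barrier of 41.1 kcal/mol at ωB97M-V/def2-TZVP//B3LYP-D3(BJ)/def2-SVP in the gas phase, in free energy (harmonic, 1 M), above the reactant at its lowest located minimum. With the low modes after Grimme, the entry is a barrier of 40.7 kcal/mol at ωB97M-V/def2-TZVP//B3LYP-D3(BJ)/def2-SVP in the gas phase, in free energy (low modes after Grimme, 1 M), above the reactant at its lowest located minimum.

Next we leave the structures alone and turn to the level of theory. Level after level on the same structures (the saddle point and the minima on both sides, from B3LYP-D3(BJ)/def2-SVP), the barrier in electronic energy above the reactant at its lowest located minimum in the gas phase reads 41.2 kcal/mol at B3LYP-D3(BJ)/def2-SVP, 39.7 kcal/mol at B3LYP/6-31G(d), 42.8 kcal/mol at ωB97X-D/def2-TZVP and 42.4 kcal/mol at ωB97M-V/def2-TZVP. Let us set two of these against the level of the geometries. On one hand, from B3LYP-D3(BJ)/def2-SVP to B3LYP/6-31G(d)//B3LYP-D3(BJ)/def2-SVP the barrier, counted from the reactant at its lowest located minimum, falls by 1.5 kcal/mol; both barriers are in electronic energy in the gas phase. On the other, from B3LYP-D3(BJ)/def2-SVP to ωB97X-D/def2-TZVP//B3LYP-D3(BJ)/def2-SVP the barrier, counted from the reactant at its lowest located minimum, rises by 1.6 kcal/mol; both barriers are in electronic energy in the gas phase.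

Where does the step end? The step has a reaction energy of -12.1 kcal/mol at B3LYP-D3(BJ)/def2-SVP in the gas phase, in electronic energy, between the minima at the two ends of the path. It also has a reaction energy of -13.8 kcal/mol at ωB97M-V/def2-TZVP//B3LYP-D3(BJ)/def2-SVP in the gas phase, in electronic energy, between the minima at the two ends of the path.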